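`N#Cc1cccc([CH2:8][OH:6])c1.C/[CH:3]=[N:7]/C`

Two bonds to make, H8-C3 and H6-N7, and two to break, H8-C8 and O6-H6, stand in the labelled reaction `N#Cc1cccc([CH2:8][OH:6])c1.C/[CH:3]=[N:7]/C>>N#Cc1cccc([CH:8]=[O:6])c1.C[CH2:3][NH:7]C`. As drawn, from left to right, this step is an uncatalysed transfer of two hydrogens from an alcohol to an imine. The alcohol is a benzene ring bearing a cyano group and, meta to it, a hydroxymethyl group, whose carbon is C8 and whose oxygen is O6. C8 carries two hydrogens, of which H8 is the one that moves, and H6 is the hydroxyl hydrogen on O6. The imine is a small open-chain molecule: C3 bears a methyl group and one hydrogen, N7 bears a methyl group, and the two methyl groups are drawn trans across the C3-N7 double bond. H8 passes to C3, and H6 passes to N7. In the drawn products, C8-O6 rises to a double bond, and C8 is the aldehyde carbon with one hydrogen on it. C3-N7 drops to a single bond, and C3 is now the methylene carbon of an ethyl group. N7 bears that ethyl group, a methyl group and the former H6, which makes the second product a secondary amine. One level serves throughout, B3LYP-D3(BJ)/def2-SVP, and the energies are electronic; barriers are heights above the separated molecules; the geometries are those optimised in the gas phase, and a solvent model enters by single-point energies on them. This step has a barrier of 15.7 kcal/mol in the gas phase and one of 16.6 kcal/mol in a conductor-like polarizable continuum model of toluene, and the shift is +0.9 kcal/mol. Across the 167 steps counted in this class, a median shift of +0.8 kcal/mol is found, and a span of +0.4 kcal/mol to +1.1 kcal/mol for eight of ten; this step, itself counted, lies within that span. With a further step of the class in view, the class's rule gives that step's barrier in the conductor-like model of toluene as the one in the gas phase plus 0.8 kcal/mol, the margin being 0.4 kcal/mol, the span's greatest distance from the median; that margin is on the change of medium alone. Worked through for this step, 15.7 kcal/mol plus 0.8 kcal/mol equals 16.5 kcal/mol, beside 16.6 kcal/mol computed in the conductor-like model of toluene, and that leaves 0.1 kcal/mol, inside the margin; with nothing added the gap would be 0.9 kcal/mol. This step's gas-phase barrier is better taken from ωB97M-V/def2-TZVP, which on the same geometries gives 26.0 kcal/mol.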